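`CC(=O)OC[C:5]1=[C:2](F)[C:4](=[O:7])[C:10](=[O:9])[O:6]1`

Start with what sits around the ring as drawn. The reactant holds a five-membered ring. C5 carries a methylene that bears an ester group, C2 carries fluorine, and C4 and C10 each carry a carbonyl oxygen, O7 on C4 and O9 on C10. O6 is the ring oxygen, joining C5 to C10. Here is the step: `CC(=O)OC[C:5]1=[C:2](F)[C:4](=[O:7])[C:10](=[O:9])[O:6]1>>CC(=O)OC[C:5]([C:2](F)=[C:4]=[O:7])=[O:6].[C-:10]#[O+:9]`.

The step drawn here, read from left to right, is a loss of carbon monoxide from a furan-2,3-dione to an alpha-oxoketene.

Reading the drawing, O6-C10 breaks and C10-C4 breaks, so C10 leaves with O9 as carbon monoxide. O6-C5 rises to a double bond, C4-C2 rises to a double bond, C10-O9 rises to a triple bond, and C2-C5 drops to a single bond. C4 ends up as the central carbon of the ketene.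

One would expect the conjugated chain of the product to steady the growing ketene as the ring opens, and that should keep the barrier down. The forecaster reasoned that the fluorine on C2 would repel the central ketene carbon and raise both barrier and reaction energy. The forecaster mistakenly judged that losing two ring bonds would buy only a gain in conjugation, when in fact it buys new pi bonds in both the oxoketene and carbon monoxide. On the forecaster's reasoning, the step should therefore cost energy overall.

How high is the climb? For the energies, the setting, unless another is named: electronic energy, ωB97M-V/def2-TZVP//B3LYP-D3(BJ)/def2-SVP, the gas phase, with a barrier measured from the reactant at its lowest located minimum. The calculation gives a 28.1 kcal/mol barrier in electronic energy above the reactant at its lowest located minimum at ωB97M-V/def2-TZVP//B3LYP-D3(BJ)/def2-SVP in the gas phase. On the height of the climb, the blind forecast of 33.0 kcal/mol for the barrier in electronic energy above the reactant at its lowest located minimum at ωB97M-V/def2-TZVP//B3LYP-D3(BJ)/def2-SVP in the gas phase came out 4.9 kcal/mol too high.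

The same saddle point can be quoted in other kinds of energy. The zero-point correction brings a 25.1 kcal/mol barrier in electronic energy with zero-point energy above the reactant at its lowest located minimum at ωB97M-V/def2-TZVP//B3LYP-D3(BJ)/def2-SVP in the gas phase. Enthalpy shows a 25.8 kcal/mol barrier in enthalpy above the reactant at its lowest located minimum at ωB97M-V/def2-TZVP//B3LYP-D3(BJ)/def2-SVP in the gas phase. Moving on to free energy, the calculation arrives at a 24.2 kcal/mol barrier in free energy (harmonic, 1 atm) above the reactant at its lowest located minimum at ωB97M-V/def2-TZVP//B3LYP-D3(BJ)/def2-SVP in the gas phase.

The treatment of low modes after Grimme gives each vibration an entropy between that of a harmonic oscillator and that of a free rotor, closer to the rotor the softer the vibration, while zero-point energy and enthalpy stay harmonic. That treatment yields a 24.3 kcal/mol barrier in free energy (low modes after Grimme, 1 atm) above the reactant at its lowest located minimum at ωB97M-V/def2-TZVP//B3LYP-D3(BJ)/def2-SVP in the gas phase. The standard state comes next, with a 24.2 kcal/mol barrier in free energy (harmonic, 1 M) above the reactant at its lowest located minimum at ωB97M-V/def2-TZVP//B3LYP-D3(BJ)/def2-SVP in the gas phase and a 24.3 kcal/mol barrier in free energy (low modes after Grimme, 1 M) above the reactant at its lowest located minimum at ωB97M-V/def2-TZVP//B3LYP-D3(BJ)/def2-SVP in the gas phase.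

Now for other levels of theory on one set of structures: on the geometries optimised at B3LYP-D3(BJ)/def2-SVP, the saddle point's and those of the minima on both sides, the barrier in electronic energy above the reactant at its lowest located minimum in the gas phase comes to 28.4 kcal/mol at B3LYP-D3(BJ)/def2-SVP, 27.0 kcal/mol at B3LYP-D3(BJ)/6-31G(d), 35.7 kcal/mol at PBE0-D3(BJ)/def2-SVP and 28.1 kcal/mol at ωB97M-V/def2-TZVP. Set against the level of the geometries, going from B3LYP-D3(BJ)/def2-SVP to B3LYP-D3(BJ)/6-31G(d)//B3LYP-D3(BJ)/def2-SVP, in electronic energy in the gas phase, lowers the barrier, counted from the reactant at its lowest located minimum, by 1.4 kcal/mol. The second comparison runs the same way in form: going from B3LYP-D3(BJ)/def2-SVP to PBE0-D3(BJ)/def2-SVP//B3LYP-D3(BJ)/def2-SVP, in electronic energy in the gas phase, raises the barrier, counted from the reactant at its lowest located minimum, by 7.3 kcal/mol.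

Solvent comes last, with two continuum models for each of two solvents. For the first solvent, at B3LYP-D3(BJ)/def2-SVP, in electronic energy, a conductor-like polarizable continuum model of acetonitrile in place of the gas phase raises the barrier, counted from the reactant at its lowest located minimum, by 3.0 kcal/mol, and at B3LYP-D3(BJ)/def2-SVP, in electronic energy, the SMD (solvation model based on density) continuum model of acetonitrile in place of the gas phase raises the barrier, counted from the reactant at its lowest located minimum, by 4.7 kcal/mol. For the second solvent, at B3LYP-D3(BJ)/def2-SVP, in electronic energy, a conductor-like polarizable continuum model of toluene in place of the gas phase raises the barrier, counted from the reactant at its lowest located minimum, by 1.6 kcal/mol, and at B3LYP-D3(BJ)/def2-SVP, in electronic energy, the SMD (solvation model based on density) continuum model of toluene in place of the gas phase raises the barrier, counted from the reactant at its lowest located minimum, by 2.8 kcal/mol.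

That leaves where the step leads. The path ends with a reaction energy that comes to 16.2 kcal/mol in electronic energy between the minima at the two ends of the path at ωB97M-V/def2-TZVP//B3LYP-D3(BJ)/def2-SVP in the gas phase. The geometry calculation shows a reaction energy that comes to 21.4 kcal/mol in electronic energy between the minima at the two ends of the path at B3LYP-D3(BJ)/def2-SVP in the gas phase. The products stand at a reaction energy that comes to 19.8 kcal/mol in electronic energy between the separate, relaxed molecules of the two sides at ωB97M-V/def2-TZVP//B3LYP-D3(BJ)/def2-SVP in the gas phase. The blind forecast of 9.0 kcal/mol for the reaction energy in electronic energy between the separate, relaxed molecules of the two sides at ωB97M-V/def2-TZVP//B3LYP-D3(BJ)/def2-SVP in the gas phase came out 10.8 kcal/mol too low.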